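The exam question asks how high the barrier of the step below lies, how long its two new bonds are at the transition state, and where on the path that transition state stands. The forecaster could see the structures, the bonds that change, the level, the medium and the question itself. It could see no number of the calculation.

The step reads `C[C:6]#[N+:9][S-:8].CO/[CH:5]=[CH:2]/C=O>>CO[C@H:5]1[C:6](C)=[N:9][S:8][C@@H:2]1C=O`. The step drawn here, read from left to right, is a 1,3-dipolar cycloaddition of a nitrile sulfide to an alkene. Partner A is `C[C:6]#[N+:9][S-:8]`, which bears C6, S8 and N9, and partner B is `CO/[CH:5]=[CH:2]/C=O`, which bears C2 and C5. In partner A, C6 carries a methyl group and is joined to N9, and N9 is joined to S8. In partner B, C5 bears the methoxy group and C2 bears the aldehyde group. C6-C5 forms and S8-C2 forms in the same step. C5-C2 drops to a single bond as drawn, and C6-N9 goes from a triple to a double bond as drawn. The drawn product holds a five-membered ring.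

The forecaster reasoned that the methoxy group would donate into C5 and that the aldehyde group would withdraw from C2. It mistook C2 for the electron-poor end of the alkene, which with these two groups is C5, and it reasoned that S8 would be the nucleophilic end of the dipole. From that mistake about C2, it reasoned that the charges would suit the pairing of C6 with C5 and S8 with C2. The forecaster judged that a nitrile sulfide would be a reactive high-energy dipole. It expected that reactivity to govern the barrier, and it expected the push-pull substitution to temper the alkene slightly. The forecaster argued that sulfur forms long bonds and that this supposed charge pairing would favour the carbon-carbon contact. It expected C6-C5 to be fairly well developed at the transition state. It expected S8-C2 to stay much longer. The forecaster reasoned that a strongly exothermic ring closure from a reactive dipole should place the transition state early on the path.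

Now the calculation. The path runs in one stage. The energy comes next. Energies are given in electronic energy at PBE0-D3(BJ)/def2-TZVP//B3LYP-D3(BJ)/def2-SVP in the gas phase, unless something else is named, and a barrier is counted from the separated molecules. Take the cost of the saddle point apart. The 19.0 kcal/mol of electronic energy to distort partner A, the 9.1 kcal/mol of electronic energy to distort partner B and the electronic interaction energy of -22.3 kcal/mol between them add up to the barrier of 5.8 kcal/mol in electronic energy above the separated molecules at B3LYP-D3(BJ)/def2-SVP in the gas phase. Between the two partners, the electronic distortion energy of partner A at B3LYP-D3(BJ)/def2-SVP in the gas phase, 19.0 kcal/mol, is larger than that of partner B, 9.1 kcal/mol. For the height of the climb the calculation arrives at a barrier in electronic energy above the separated molecules at PBE0-D3(BJ)/def2-TZVP//B3LYP-D3(BJ)/def2-SVP in the gas phase that comes to 8.0 kcal/mol. The blind forecast of 13.0 kcal/mol for the barrier in electronic energy above the separated molecules at PBE0-D3(BJ)/def2-TZVP//B3LYP-D3(BJ)/def2-SVP in the gas phase was 5.0 kcal/mol too high. The step as a whole comes with a -38.2 kcal/mol reaction energy in electronic energy between the separate, relaxed molecules of the two sides at PBE0-D3(BJ)/def2-TZVP//B3LYP-D3(BJ)/def2-SVP in the gas phase.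

The frontier orbitals of the partners come next. Partner A has the HOMO of partner A at -5.7 eV at B3LYP-D3(BJ)/def2-SVP and the LUMO of partner A at -0.2 eV at B3LYP-D3(BJ)/def2-SVP. Partner B has the HOMO of partner B at -6.7 eV at B3LYP-D3(BJ)/def2-SVP and the LUMO of partner B at -1.4 eV at B3LYP-D3(BJ)/def2-SVP. Which pairing of these orbitals lies closer? The gap from the HOMO of partner A to the LUMO of partner B at B3LYP-D3(BJ)/def2-SVP, 4.4 eV, is smaller than the gap from the HOMO of partner B to the LUMO of partner A at B3LYP-D3(BJ)/def2-SVP, 6.6 eV. Charge is the next matter. By bond order is meant the Wiberg bond order in the IAO basis, by charge the IAO charge, at B3LYP-D3(BJ)/def2-SVP. Partner A has given up 0.08 e of charge at the transition state, and partner B has taken up 0.08 e of charge at the transition state.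

Now the geometry of the saddle point, one forming bond at a time. The new carbon-carbon bond ends with C6-C5 at 1.53 Å at the product end of the path, and the optimised saddle point has C6-C5 at 2.07 Å at the transition state. The forecast of 2.15 Å for C6-C5 was 0.08 Å too long, which counts as a hit. The new sulfur-carbon bond ends with S8-C2 at 1.87 Å at the product end of the path, and the optimised saddle point has S8-C2 at 2.73 Å at the transition state. The forecast of 2.55 Å for S8-C2 was 0.18 Å too short.

How far have the bonds come? The saddle point has a bond order of 0.38 for C6-C5 and a bond order of 0.23 for S8-C2. Beside them stand a bond order of 2.12 for C6-N9 and a bond order of 1.41 for C5-C2. C6-C5 has covered 40% of the way to its product bond order, and S8-C2 has covered 25% of the way to its product bond order. The two forming bonds have made 32% of their change in bond order on average, and the calculation has a synchronicity of 0.77 at the transition state. On the place of the saddle point along the path, the blind forecast that the transition state would be early holds: the transition state is early.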